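In `CCC[C:9]#[N+:6][S-:1].C1CC1[CH:2]=[CH2:3]>>CCC[C:9]1=[N:6][S:1][C@@H:2](C2CC2)[CH2:3]1`, a propyl group sits on C9, the carbon end of the chain C9, N6, S1, and a cyclopropyl ring sits on C2 of the alkene. C3 is the unsubstituted methylene end of that alkene. S1 carries the formal negative charge and N6 the formal positive one.

Which bonds change? Two bonds form, C9-C3 and S1-C2. C3-C2 drops to a single bond, and C9-N6 drops from triple to double as drawn. The product holds a five-membered ring, and the cyclopropyl ring stays on as a substituent.

The step drawn here, read from left to right, is a 1,3-dipolar cycloaddition of a nitrile sulfide to an alkene.

How easily should this happen? The forecaster judged that the nitrile sulfide was a weakly bound, high-energy dipole, and that its addition should be fast. It reasoned that a carbon-carbon bond running somewhat ahead of the sulfur-carbon bond would keep the barrier low. The forecaster thought that the cyclopropyl group would speed the addition slightly.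

How much energy should the whole step release? The forecaster reasoned that a weak nitrogen-sulfur multiple bond and an alkene pi bond would be traded for two strong sigma bonds and a carbon-nitrogen double bond, but it was mistaken about the dipole: as drawn, N6-S1 stays single, and the C9-N6 triple bond loses a pi bond. It expected a strongly exothermic step.

How high is the climb? Energies are given in electronic energy at ωB97M-V/def2-TZVP//B3LYP-D3(BJ)/def2-SVP in the gas phase, unless something else is named, and a barrier is counted from the separated molecules. The calculation gives a barrier in electronic energy above the separated molecules at ωB97M-V/def2-TZVP//B3LYP-D3(BJ)/def2-SVP in the gas phase that comes to 9.7 kcal/mol. The blind forecast of 11.0 kcal/mol for the barrier in electronic energy above the separated molecules at ωB97M-V/def2-TZVP//B3LYP-D3(BJ)/def2-SVP in the gas phase came out 1.3 kcal/mol too high, which counts as a hit.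

What does that number become in other kinds of energy? Zero-point energy comes in now, and the step has a barrier in electronic energy with zero-point energy above the separated molecules at ωB97M-V/def2-TZVP//B3LYP-D3(BJ)/def2-SVP in the gas phase that comes to 10.5 kcal/mol. Enthalpy brings a barrier in enthalpy above the separated molecules at ωB97M-V/def2-TZVP//B3LYP-D3(BJ)/def2-SVP in the gas phase that comes to 10.1 kcal/mol.

The free energy of activation is the gap in Gibbs energy between the saddle point and its starting point, the quantity from which a rate constant is reckoned.

The harmonic treatment gives a barrier in free energy (harmonic, 1 atm) above the separated molecules at ωB97M-V/def2-TZVP//B3LYP-D3(BJ)/def2-SVP in the gas phase that comes to 22.5 kcal/mol. With the low modes treated after Grimme, the step shows a barrier in free energy (low modes after Grimme, 1 atm) above the separated molecules at ωB97M-V/def2-TZVP//B3LYP-D3(BJ)/def2-SVP in the gas phase that comes to 23.5 kcal/mol.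

One choice remains, the standard state. The harmonic treatment then has a barrier in free energy (harmonic, 1 M) above the separated molecules at ωB97M-V/def2-TZVP//B3LYP-D3(BJ)/def2-SVP in the gas phase that comes to 20.6 kcal/mol. The Grimme treatment has a barrier in free energy (low modes after Grimme, 1 M) above the separated molecules at ωB97M-V/def2-TZVP//B3LYP-D3(BJ)/def2-SVP in the gas phase that comes to 21.6 kcal/mol.

Where does the step lead? The separated sides show a -50.3 kcal/mol reaction energy in electronic energy between the separate, relaxed molecules of the two sides at ωB97M-V/def2-TZVP//B3LYP-D3(BJ)/def2-SVP in the gas phase. The blind forecast of -55.0 kcal/mol for the reaction energy in electronic energy between the separate, relaxed molecules of the two sides at ωB97M-V/def2-TZVP//B3LYP-D3(BJ)/def2-SVP in the gas phase came out 4.7 kcal/mol too low. The path has a -42.9 kcal/mol reaction energy in electronic energy between the minima at the two ends of the path at ωB97M-V/def2-TZVP//B3LYP-D3(BJ)/def2-SVP in the gas phase. The same path also shows a -34.6 kcal/mol reaction energy in electronic energy between the minima at the two ends of the path at B3LYP-D3(BJ)/def2-SVP in the gas phase.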